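We put the reaction on the board as drawn: `O[C:8](=[O:3])[CH3:9].C[C:1](C)=[C:7]=N>>[H]/N=[CH:7]\[C:1](C)(C)[O:3][C:8](O)=[CH2:9]`. Of all the atoms in the drawing, is it the central carbon of the cumulated carbon-carbon-nitrogen unit whose charge turns most toward negative on the way to the transition state?

We have acetic acid, `O[C:8](=[O:3])[CH3:9]`, and a dimethyl-substituted ketenimine, `C[C:1](C)=[C:7]=N`, going to one product, `[H]/N=[CH:7]\[C:1](C)(C)[O:3][C:8](O)=[CH2:9]`. H9-C7 forms, O3-C1 forms and C9-H9 breaks, and the reacting atoms close a ring of six at the transition state. For the acid and the ketenimine, the reactant end of the path is one complex in which the two partners lie side by side.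

Reactant end of the path, transition state, product end: in that order, the named atoms' IAO charges, at B3LYP-D3(BJ)/def2-SVP, in e: H9 0.18, 0.17, 0.13; C9 -0.44, -0.41, -0.41; C8 0.54, 0.46, 0.38; O3 -0.47, -0.50, -0.39; C1 -0.09, 0.13, 0.21; C7 0.17, 0.04, 0.04. In the calculation, the largest shift toward negative charge among the named atoms on the way to the transition state is C7's: 0.13 e. C7 is the central carbon of the ketenimine, joined to the nitrogen on one side and to C1 on the other, and in the product it bears the former H9. C1 is its neighbour, the carbon with the two methyl groups, and on the way to the transition state C1 has become more positive by 0.22 e: the largest such shift among the named atoms.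

Once more in the order reactant end of the path, transition state, product end, the bonds that change have these Wiberg orders (IAO basis, at B3LYP-D3(BJ)/def2-SVP): H9-C7 0.00, 0.57, 0.92; O3-C1 0.00, 0.26, 0.87; C9-H9 0.92, 0.30, 0.00; C9-C8 0.99, 1.31, 1.79; C8-O3 1.77, 1.48, 1.02; C1-C7 1.76, 1.27, 0.96. C9-H9 is a bond of the acid's methyl group to one of its hydrogens, and O3-C1 joins the carbonyl oxygen to the dimethyl carbon; of the bonds that form or break, C9-H9, which breaks, has come furthest at the transition state, 67% of its change in bond order, and O3-C1, which forms, least, 29%. A synchronicity of 1 would mean that the bonds that form or break (H9-C7, O3-C1 and C9-H9) have all gone through the same share of their change in bond order at the transition state; it is 0.78, and the bonds that only change their order are not counted in it. Reactant end of the path, transition state, product end: in that order, the sum of the Wiberg orders of the changing bonds that end at one atom: C7 (H9-C7 and C1-C7): 1.76, 1.84, 1.88, the transition state's neither the lowest nor the highest of the three by as much as 0.10; C1 (O3-C1 and C1-C7): 1.76, 1.53, 1.83, the transition state's the lowest of the three.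

For the acid and the ketenimine passing through this ring of six atoms, we find a 57.5 kcal/mol barrier in electronic energy above the separated molecules at ωB97M-V/def2-TZVP//B3LYP-D3(BJ)/def2-SVP in the gas phase.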